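I start the way I would at a drawing board, with what sits on the carbons that have to react. The reaction, drawn here for the fluoro member, is `Br[C:2]([CH:8]=[CH2:4])=[CH2:6].O=C1C=C(F)C(=O)[CH:1]=[CH:9]1>>O=C1C=C(F)C(=O)[C@@H:1]2[CH2:6][C:2](Br)=[CH:8][CH2:4][C@H:9]12`. The diene is `[CH2:4]=[CH:8][C:2](=[CH2:6])Br`, the same molecule in all four members. Its two end carbons, C4 and C6, are plain methylene groups. The bromine stands on C2, an inner carbon bonded directly to C6, and the other inner carbon, C8, carries one hydrogen.

On the other side, the reacting double bond of the quinone is C9-C1. Each of these two carbons carries one hydrogen and is bonded to a carbonyl carbon of its own. The four quinones are `O=C1C=CC(=O)C(F)=C1` (fluoro), `O=C1C=CC(=O)C(Br)=C1` (bromo), `O=C1C=CC(=O)C(Cl)=C1` (chloro) and `CSC1=CC(=O)C=CC1=O` (methylthio).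

The varied group stands on none of the reacting atoms. It sits on the other ring double bond, the one that stays as it is in the product. Walking round the ring from C1, you pass the carbonyl carbon next to it and then reach the ring carbon that holds the group. Walking from C9, you pass the other carbonyl carbon and reach a ring carbon that bears plain hydrogen.

As drawn, the members fall into two groups. In the fluoro, bromo and chloro members, a single halogen atom sits directly on that ring carbon. In the methylthio member, a sulfur atom sits there and carries a methyl group of its own.

What has to happen is the same for all four. Two bonds form, C4-C9 and C6-C1, and the reacting atoms make a ring of six atoms at the transition state. C9-C1 drops to a single bond, C4-C8 and C2-C6 drop to single bonds, and C8-C2 rises to a double bond. The bromine stays on C2, now on the new double bond. C1 and C9 end up as ring-fusion carbons, each still holding its hydrogen, as the fluoro product `O=C1C=C(F)C(=O)[C@@H]2CC(Br)=CC[C@H]12` shows. My question is plain: does swapping the group on the untouched double bond change how high the climb is?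

The forecaster reasoned that the group would reach C1 and C9 only electronically, through the two carbonyl groups. The forecaster judged that the barrier would be governed mostly by how electron-poor the quinone was. It reasoned that anything pulling density out of the quinone ring would lower the barrier, and that anything pushing density in would raise it. The forecaster expected that chloro and bromo would give the lowest barriers. It reasoned that chlorine should withdraw a little more strongly than bromine, which would put chloro slightly below bromo. The forecaster thought that fluorine would withdraw strongly but would also feed lone-pair density into the ring, and it judged that this would leave fluoro third. The forecaster reasoned that the sulfur lone pairs would push density into the quinone, and that this should make methylthio the slowest member by a clear margin.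

Now for the energies. Unless something else is named, barriers are counted from the separated molecules and given in electronic energy, in the gas phase, at ωB97M-V/def2-TZVP//B3LYP-D3(BJ)/def2-SVP.

The blind forecast that the barriers would rise in the order the chloro member, the bromo member, the fluoro member and the methylthio member stays open: the calculation does not settle it: in rising order of the barrier in electronic energy above the separated molecules at ωB97M-V/def2-TZVP//B3LYP-D3(BJ)/def2-SVP in the gas phase: the bromo member, 13.1 kcal/mol, and the chloro member, 13.1 kcal/mol, and the fluoro member, 13.1 kcal/mol, and the methylthio member, 13.1 kcal/mol, about the same. For the series as a whole, the calculation leaves a range of 0.0 kcal/mol between the lowest and the highest value of the barrier in electronic energy above the separated molecules at ωB97M-V/def2-TZVP//B3LYP-D3(BJ)/def2-SVP in the gas phase in the series. At this level, the methylthio barrier lies closer to the others than the forecaster expected, with no clear margin.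

Does the overall energy of the reaction separate the members? In rising order of the reaction energy in electronic energy between the separate, relaxed molecules of the two sides at ωB97M-V/def2-TZVP//B3LYP-D3(BJ)/def2-SVP in the gas phase: the bromo member, -46.0 kcal/mol, and the chloro member, -46.0 kcal/mol, and the methylthio member, -46.0 kcal/mol, and the fluoro member, -45.9 kcal/mol, about the same.

That leaves the geometry at the top of the climb. How long are C4-C9 and C6-C1 at the transition state? C4-C9 at the transition state of the bromo member, 2.25 Å, and C6-C1, 2.25 Å, are about the same, and C4-C9 at the transition state of the chloro member, 2.24 Å, and C6-C1, 2.25 Å, are about the same. In the optimised structures of the remaining two quinones, C4-C9 at the transition state of the fluoro member, 2.22 Å, is shorter than C6-C1, 2.27 Å, and C4-C9 at the transition state of the methylthio member, 2.20 Å, is shorter than C6-C1, 2.30 Å.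

A distance is one measure of a new bond, and its bond order is another. By bond order is meant the Wiberg bond order in the IAO basis, at B3LYP-D3(BJ)/def2-SVP.

In the computed structures, C4-C9 has covered 35% of the way to its product bond order at the transition state of the methylthio member, and C6-C1 has covered 32% of the way to its product bond order. C4-C9 and C6-C1 are about equally far along at the transition state of the methylthio member. The same question goes to the fluoro quinone: C4-C9 has covered 34% of the way to its product bond order at the transition state of the fluoro member, and C6-C1 has covered 33% of the way to its product bond order. C4-C9 and C6-C1 are about equally far along at the transition state of the fluoro member. For the last two quinones, C6-C1 and C4-C9 are about equally far along at the transition state of the bromo member, and at the transition state of the chloro member, C6-C1 and C4-C9 are about equally far along. Placed along the path from the separated molecules to the product, the transition state is early in all four members.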